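`C[C@H]1[C@H]([N+](=O)[O-])[C@@:3]2(C)[N:9]=[N:8][C@@H:7]1[N:4]=[N:6]2`

Notes on this step, for later, starting from the drawing. C3 carries a methyl group, and the carbon next to it carries the nitro group. C7 carries a hydrogen, and the carbon next to it carries the other methyl group. The two nitrogen bridges stay clear of these groups: N6 and N4 link C3 to C7 along one route, N9 and N8 link them along another.

The reaction as drawn: `C[C@H]1[C@H]([N+](=O)[O-])[C@@:3]2(C)[N:9]=[N:8][C@@H:7]1[N:4]=[N:6]2>>C[C@H]1[C@H]([N+](=O)[O-])[C:3](C)=[N:9][N:8]=[CH:7]1.[N:4]#[N:6]`

The step drawn here, read from left to right, is a retro-Diels-Alder loss of dinitrogen from the bicyclic adduct of an azine and an alkene.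

Reading the two sides against each other: the reactant is a bicycle with C3 and C7 as bridgeheads and three bridges of two atoms each, namely the two nitrogen pairs and the pair of carbons holding the nitro and methyl groups. C3-N6 breaks and N4-C7 breaks, so the N6-N4 unit leaves as dinitrogen. C3-N9 rises to a double bond, C7-N8 rises to a double bond, N4-N6 rises to a triple bond, and N8-N9 drops to a single bond. The ring left behind has six atoms, and both substituted carbons stay in it untouched.

So the two bonds that break sit in different surroundings: C3 is a carbon with a methyl group, C7 a carbon with a hydrogen. That leaves things to settle. Where on the path does the transition state lie? How high is it? And do C3-N6 and N4-C7 change together or one after the other?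

Some conventions for what comes next. The bond orders are of Wiberg's kind, in the IAO basis. Unless something else is named, an energy here is an electronic energy at B3LYP-D3(BJ)/def2-SVP in the gas phase, and a barrier is counted from the minimum at the reactant end of the path.

The thing to watch on the climb is the pair of breaking bonds, C3-N6 and N4-C7, with their lengths and bond orders. 25% into the stretch of the path in which the bonds change, the electronic energy at B3LYP-D3(BJ)/def2-SVP in the gas phase stands at 8.5 kcal/mol above the minimum at the reactant end of the path; C3-N6 is 1.80 Å long (bond order 0.60), N4-C7 is 1.73 Å long (0.66).

Next, the top of the climb. The transition state comes at 29% of the stretch of the path in which the bonds change, and judged by how far the bond changes have come, the transition state is central.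

Now its height. The calculation gives a barrier of 8.7 kcal/mol in electronic energy above the minimum at the reactant end of the path at B3LYP-D3(BJ)/def2-SVP in the gas phase. Beside it stands a barrier of 11.9 kcal/mol in electronic energy above the minimum at the reactant end of the path at ωB97M-V/def2-TZVP//B3LYP-D3(BJ)/def2-SVP in the gas phase.

Back to the open question about the pair of bonds: in turn, or as one event? Along the path the bonds change in one stage. C3-N6 is half changed at 33% of the stretch of the path in which the bonds change, and N4-C7 is half changed at 36% of that stretch.

The last place to look is beyond the saddle point, at what remains of the two links to the leaving nitrogen pair.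

97% into the stretch of the path in which the bonds change, the electronic energy at B3LYP-D3(BJ)/def2-SVP in the gas phase stands at 20.2 kcal/mol below the minimum at the reactant end of the path; C3-N6 is 2.46 Å long (bond order 0.05), N4-C7 is 2.45 Å long (0.06). The point at 97% of that stretch is not the path's end: its energy stands 17.2 kcal/mol above the minimum at the product end of the path. The step as drawn has a reaction energy in electronic energy between the minima at the two ends of the path at B3LYP-D3(BJ)/def2-SVP in the gas phase that comes to -37.4 kcal/mol.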